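`N#CC[C:8]#[N+:9][S-:3].C/[CH:1]=[N:2]/C`

The bonds to make here run from C8 and S3 of the dipole `N#CC[C:8]#[N+:9][S-:3]` to C1 and N2 of the imine `C/[CH:1]=[N:2]/C`. No bond has to break outright. C1-N2 drops to a single bond, and C8-N9, drawn triple in the dipole, is drawn double in the ring that comes out. In the dipole, N9 carries the formal plus charge and S3 the formal minus charge, and N9 sits between C8 and S3. The side chain on C8, a methylene bearing the cyano group, stays as it is in the drawings. In the imine, C1 bears a methyl group and one hydrogen, and N2 bears a methyl group. Either way the product is a five-membered ring.

There are two ways to pair these four atoms. In one, C8-C1 forms, S3-N2 forms, and the product is `C[C@@H:1]1[C:8](CC#N)=[N:9][S:3][N:2]1C`. The carbon to dipole carbon path: this way round is one of two ways in which these two partners could add; calculation alone does not settle which way such partners take in an experiment. In the other, the carbon to dipole sulfur path, C8-N2 forms, S3-C1 forms, and the product is `C[C@H:1]1[S:3][N:9]=[C:8](CC#N)[N:2]1C`. Walking round the carbon to dipole carbon ring gives C1, C8, N9, S3, N2. Walking round the carbon to dipole sulfur ring gives C1, S3, N9, C8, N2. In both rings N9 is bonded to S3 and double bonded to C8, and the two rings differ in which end of the imine has gone to which end of the dipole.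

Anyone planning around this pair of molecules has a few things to ask. What do the two new bonds look like at each transition state? How high is each barrier? Which pairing comes out favoured? And how do the two rings compare as products?

One note on the yardstick for the new bonds: bond orders are Wiberg bond orders in the IAO basis, at B3LYP-D3(BJ)/def2-SVP.

Start with the carbon to dipole carbon path, where carbon meets carbon at one end of the dipole and sulfur meets nitrogen at the other. The optimised structure has 2.15 Å for C8-C1 and 2.59 Å for S3-N2 at the transition state of the carbon to dipole carbon path. C8-C1 has made 35% of its change in bond order, and S3-N2 has made 28% of its change in bond order.

Now take the same two molecules with the other pairing, where carbon meets nitrogen at one end of the dipole and sulfur meets carbon at the other. The calculation locates a structure with 2.02 Å for C8-N2 and 3.10 Å for S3-C1 at the transition state of the carbon to dipole sulfur path. C8-N2 has made 28% of its change in bond order, and S3-C1 has made 13% of its change in bond order.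

With both structures in hand, the next question is the height of each barrier. The level here is ωB97M-V/def2-TZVP//B3LYP-D3(BJ)/def2-SVP in the gas phase and the kind of energy electronic energy, save where another is named; a barrier is measured from the separated molecules. Setting the two paths side by side, going from the carbon to dipole sulfur path to the carbon to dipole carbon path raises the barrier in electronic energy above the separated molecules at ωB97M-V/def2-TZVP//B3LYP-D3(BJ)/def2-SVP in the gas phase by 15.1 kcal/mol, from -1.0 kcal/mol to 14.1 kcal/mol. The carbon to dipole sulfur path is favoured over the carbon to dipole carbon path, of the paths computed.

Where do these two transition states stand along their paths? The transition state is early in both paths.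

That leaves the rings themselves, the things a chemist would put in a bottle. For the two products, the reaction energy in electronic energy between the separate, relaxed molecules of the two sides at ωB97M-V/def2-TZVP//B3LYP-D3(BJ)/def2-SVP in the gas phase on the carbon to dipole sulfur path, -54.4 kcal/mol, is lower than that on the carbon to dipole carbon path, -43.9 kcal/mol.

A second pair of barrier numbers stands beside these: the barrier in electronic energy above the separated molecules at B3LYP-D3(BJ)/def2-SVP in the gas phase on the carbon to dipole sulfur path, -4.8 kcal/mol, is lower than that on the carbon to dipole carbon path, 9.0 kcal/mol.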